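Any reasoning has to start from what is drawn: `Clc1cccc([N:7]=[N+:4]=[N-:6])c1.N#CC[CH:5]=[CH2:1]>>N#CC[C@@H:5]1[N:7](c2cccc(Cl)c2)[N:4]=[N:6][CH2:1]1`. The forecaster thought first of the cyano group. It reasoned that a group one carbon removed from the alkene would withdraw only weakly. The forecaster thought that the meta chlorine would hardly change the reactivity of the azide. It concluded that neither partner should be out of the ordinary, and it expected a slow reaction with a barrier to match above the complex. The forecaster reasoned that the unsubstituted end C1 would pair readily with the most electrophilic nitrogen N6. It expected N6-C1 to be the shorter forming bond, and it expected N7-C5 to be stretched by the cyanomethyl substituent and by the aryl group on N7. The forecaster concluded that both bonds would still be far from their final lengths with the azide only partly bent, and that the transition state should be central.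

What can be checked against the drawing alone? As drawn, from left to right, this step is a 1,3-dipolar cycloaddition of an azide to an alkene. Partner A is `[N-:6]=[N+:4]=[N:7]c1cccc(Cl)c1`, which bears N4, N6 and N7, and partner B is `[CH2:1]=[CH:5]CC#N`, which bears C1 and C5. In the product N7 is bonded to C5 and N6 to C1, so two new bonds close a ring of five atoms. The double bond C5-C1 drops to a single bond, and N7-N4 drops to a single bond as well. N4 stands in the middle of the azide and ends up between N7 and N6 in the ring. C5 keeps its cyanomethyl group, and N7 keeps its aryl group.

How many stages have to be reckoned with? The path runs in one stage. There is then one saddle point to examine, and the plainest thing to ask of it is how close the reacting atoms have come. The optimised structure has N7-C5 at 2.17 Å at the transition state. The forecast of 2.35 Å for N7-C5 turned out 0.18 Å too long. Across the ring, the same structure carries N6-C1 at 2.07 Å. The forecast of 2.10 Å for N6-C1 turned out 0.03 Å too long, which counts as a hit. A distance needs something to be set against, and the finished bonds supply it: the path ends with N7-C5 at 1.46 Å at the product end of the path and N6-C1 at 1.48 Å.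

How much bonding do these distances carry? Bond orders are Wiberg bond orders in the IAO basis and charges are IAO charges, at B3LYP-D3(BJ)/def2-SVP. The new contacts show a bond order of 0.32 for N7-C5 at the transition state and a bond order of 0.41 for N6-C1. The bonds inherited from the partners stand at a bond order of 1.37 for N7-N4, a bond order of 1.53 for C5-C1 and a bond order of 2.10 for N6-N4. What do these orders amount to when each is measured against its own start and finish? N7-C5 stands at 33% of its change in bond order, and N6-C1 stands at 41% of its change in bond order. The two forming bonds have made 37% of their change in bond order on average. As to the place of the saddle point on the path, the blind forecast that the transition state would be central does not hold: this is an early transition state.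

Does charge pass between the molecules on the way up? Partner A has taken up 0.06 e of charge at the transition state, and partner B has given up 0.06 e of charge at the transition state. Which frontier pairing would have to be looked at, then? Partner A has the HOMO of partner A at -6.6 eV at B3LYP-D3(BJ)/def2-SVP and the LUMO of partner A at -1.3 eV at B3LYP-D3(BJ)/def2-SVP. Partner B has the HOMO of partner B at -7.7 eV at B3LYP-D3(BJ)/def2-SVP and the LUMO of partner B at -0.2 eV at B3LYP-D3(BJ)/def2-SVP. The gap from the HOMO of partner A to the LUMO of partner B at B3LYP-D3(BJ)/def2-SVP, 6.4 eV, and the gap from the HOMO of partner B to the LUMO of partner A at B3LYP-D3(BJ)/def2-SVP, 6.4 eV, are about the same.

Now the energies, and their terms have to be fixed at the outset: energies are given in electronic energy at ωB97M-V/def2-TZVP//B3LYP-D3(BJ)/def2-SVP in the gas phase and a barrier is counted from the complex of the two partners, unless something else is named. The next thing to ask is what the shape of the saddle point costs each partner and what the contact between them returns. The 23.1 kcal/mol of electronic energy to distort partner A, the 8.3 kcal/mol of electronic energy to distort partner B and the electronic interaction energy of -19.6 kcal/mol between them add up to the barrier of 11.8 kcal/mol in electronic energy above the separated molecules at B3LYP-D3(BJ)/def2-SVP in the gas phase. Does a surrounding medium move this barrier? The barrier, counted from the separated molecules, rises by 1.1 kcal/mol on the way from the gas phase into a conductor-like polarizable continuum model of acetonitrile, at B3LYP-D3(BJ)/def2-SVP, in electronic energy. For the other medium, the barrier, counted from the separated molecules, moves by 0.7 kcal/mol on the way from the gas phase into a conductor-like polarizable continuum model of toluene, at B3LYP-D3(BJ)/def2-SVP, in electronic energy: the two values count as about the same. What does the whole step come to from one end to the other? The calculation arrives at a reaction energy of -24.3 kcal/mol at ωB97M-V/def2-TZVP//B3LYP-D3(BJ)/def2-SVP in the gas phase, in electronic energy, between the minima at the two ends of the path. That leaves the height of the pass itself, the one number all of this has been circling. The step has to cross a barrier of 23.7 kcal/mol at ωB97M-V/def2-TZVP//B3LYP-D3(BJ)/def2-SVP in the gas phase, in electronic energy, above the complex of the two partners. The blind forecast of 22.0 kcal/mol for the barrier in electronic energy above the complex of the two partners at ωB97M-V/def2-TZVP//B3LYP-D3(BJ)/def2-SVP in the gas phase turned out 1.7 kcal/mol too low, which counts as a hit.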